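I start with what is drawn. One partner is `CC[C:4]#[N+:8][O-:1]`. It holds a linear chain of three reacting atoms: C4, N8, O1. C4 carries an ethyl group. N8 bears a formal positive charge and O1 a formal negative one. The other partner is `O=C/[CH:2]=[CH:6]/C(F)(F)F`. Its reacting atoms are the two alkene carbons, C2 and C6. C2 carries the aldehyde group. C6 carries the trifluoromethyl group. The two groups are trans across the double bond.

Now the product, `CC[C:4]1=[N:8][O:1][C@H:6](C(F)(F)F)[C@H:2]1C=O`. It is a ring of five atoms as drawn. I read the connections one at a time. C4 is joined to C2, so C4-C2 forms. O1 is joined to C6, so O1-C6 forms. That makes two new bonds. C4-N8 is triple at the start and double in the product. C2-C6 drops to a single bond. The ethyl group stays on C4, the aldehyde stays on C2, the trifluoromethyl group stays on C6. The formal charges on N8 and O1 are gone.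

My questions are these. Does the path have an intermediate or none? Where on the path does the transition state lie? Which of the two new bonds has come further there? How high is the climb?

I need conventions in place. For everything below, bond orders are Wiberg bond orders in the IAO basis. Also, energies are given in electronic energy at B3LYP-D3(BJ)/def2-SVP in the gas phase, unless something else is named, and a barrier is counted from the complex of the two partners.

I take the shape of the path as my starting question. In the calculation, the path runs in one stage. The reacting atoms form a ring of five atoms at the saddle point, and the aldehyde's carbonyl group is s-trans to the reacting C2-C6 double bond.

Next I locate the top. Computed along the path, the transition state lies at 40% of the stretch of the path in which the bonds change. What interests me there is the pair of gaps that must close, carbon to carbon and oxygen to carbon. At that place, 40% into the stretch of the path in which the bonds change, the electronic energy at B3LYP-D3(BJ)/def2-SVP in the gas phase stands at 11.8 kcal/mol above the complex of the two partners; C4-C2 is 2.21 Å long (bond order 0.28), O1-C6 is 2.15 Å long (0.29). I want a verdict on the position. Judged by how far the bond changes have come, the transition state is early. I want a verdict on the pair as well. At the transition state, O1-C6 and C4-C2 are about equally far along.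

Now the height. The climb comes out as a barrier of 11.8 kcal/mol in electronic energy above the complex of the two partners at B3LYP-D3(BJ)/def2-SVP in the gas phase. A single-point energy on the same geometry yields a barrier of 13.3 kcal/mol in electronic energy above the complex of the two partners at ωB97M-V/def2-TZVP//B3LYP-D3(BJ)/def2-SVP in the gas phase.

What remains is the product end. I look again at the same two contacts, and at where the energy stands once the ring is almost closed. Close to the end, 97% into the stretch of the path in which the bonds change, the electronic energy at B3LYP-D3(BJ)/def2-SVP in the gas phase stands at 22.3 kcal/mol below the complex of the two partners; C4-C2 is 1.59 Å long (bond order 0.91), O1-C6 is 1.58 Å long (0.85).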